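Bonds to make and break in `COc1ccccc1[S@@:8](=O)[O:9][CH2:5][CH:2]=[CH2:4]>>COc1ccccc1[S@:8](=O)([CH2:4][CH:2]=[CH2:5])=[O:9]`: C4-S8 forms and C5-O9 breaks. The step drawn here, read from left to right, is a [2,3] rearrangement of an allyl sulfinate to an allyl sulfone. Notes on the reactant, `[CH2:4]=[CH:2][CH2:5][O:9][S@:8](=O)c1ccccc1OC`: S8 carries three groups as drawn, namely the aryl ring, a doubly bound oxo oxygen and the singly bound O9. The aryl ring has a methoxy group on the carbon next to the one bound to sulfur. O9 links S8 to the allyl chain through C5, a methylene carbon. C2 is the inner alkene carbon, with one hydrogen, and C4 is the terminal methylene end, double-bonded to C2. Sulfur therefore has to reach the opposite end of the chain from O9. C4-C2 drops to a single bond, C2-C5 rises to a double bond, and O9-S8 rises to a double bond. At the saddle point the reacting atoms S8, O9, C5, C2 and C4 form a ring of five atoms. What is new in the product, `[CH2:5]=[CH:2][CH2:4][S:8](=O)(=[O:9])c1ccccc1OC`: S8 bears two doubly bound oxygens and a carbon-sulfur bond to C4, and C5 is the terminal alkene carbon. Electronic energies in the gas phase, barriers from the reactant at its lowest located minimum; both levels on geometries from B3LYP-D3(BJ)/def2-SVP. Between B3LYP-D3(BJ)/def2-SVP and B3LYP-D3(BJ)/def2-TZVP this step's barrier moves by -6.5 kcal/mol: from 34.9 kcal/mol to 28.4 kcal/mol. In its class, 38 steps computed alike, the same change comes to -7.2 kcal/mol in the median and to between -7.8 kcal/mol and -6.3 kcal/mol in eight of ten: this step lies inside that span. What carries over to a next step computed alike is the barrier at B3LYP-D3(BJ)/def2-SVP plus the class's median, with an allowance of 0.9 kcal/mol, as an estimate of the barrier at B3LYP-D3(BJ)/def2-TZVP: of the steps counted, eight of ten or more bear that out. This step's own barriers, 34.9 kcal/mol at B3LYP-D3(BJ)/def2-SVP and 28.4 kcal/mol at B3LYP-D3(BJ)/def2-TZVP, differ by 6.5 kcal/mol; the class's median added gives a sum of 27.7 kcal/mol, 0.7 kcal/mol away: within the allowance. This step is not among the 38 steps counted.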